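`NC(=O)[CH2:8][CH2:3][O:1][CH:5]=[O:2]>>NC(=O)[CH:8]=[CH2:3].[O:1]=[CH:5][OH:2]`

`COC(=O)c1ccc([CH2:8][CH2:3][O:1][CH:5]=[O:2])cc1>>COC(=O)c1ccc([CH:8]=[CH2:3])cc1.[O:1]=[CH:5][OH:2]`

As drawn, from left to right, either reaction is an ester pyrolysis (syn elimination of an acid from a carboxylic or carbonic ester).

One swap separates these two structures: the group on C8 is a carbamoyl group in the carbamoyl member and a 4-(methoxycarbonyl)phenyl group in the 4-(methoxycarbonyl)phenyl member. Each molecule is a formate ester on a two-carbon chain: C3 is a methylene carbon bonded to the ester oxygen O1, O1 is bonded to the formyl carbon C5, and C5 carries the carbonyl oxygen O2. C8 is the neighbouring chain carbon, bonded to C3 and bearing H8. Bond changes, the same for both members: H8-O2 forms, H8-C8 breaks and C3-O1 breaks. C8-C3 rises to a double bond, O1-C5 rises to a double bond, and C5-O2 drops to a single bond. Where the group sits: directly on C8, a reacting atom that gives up H8 and ends in the new double bond to C3. In the carbamoyl member the amide carbon is bonded to C8. In the 4-(methoxycarbonyl)phenyl member a carbon of a six-membered benzene ring is bonded to C8, and the methoxycarbonyl group sits on the ring position para to that carbon. Products: formic acid from both, with O1 as its carbonyl oxygen and O2 carrying the former H8, plus an alkene, acrylamide from the carbamoyl member and methyl para-vinylbenzoate from the 4-(methoxycarbonyl)phenyl member.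

Each structure is the one optimised in the gas phase, and the solvent model is laid on it by a single point; all barriers here are electronic energies from one level, B3LYP-D3(BJ)/def2-SVP; the zero of both barriers is the reactant at its lowest located minimum; gaps of 1.0 kcal/mol or less are left uncalled. In the gas phase the calculation gives 42.6 kcal/mol for the carbamoyl member and 45.1 kcal/mol for the 4-(methoxycarbonyl)phenyl member: the carbamoyl member has the lower one, by 2.5 kcal/mol. In a conductor-like polarizable continuum model of toluene one finds a barrier of 42.6 kcal/mol for the carbamoyl member and of 45.1 kcal/mol for the 4-(methoxycarbonyl)phenyl member: the two lie 2.5 kcal/mol apart, and the carbamoyl member has the lower barrier. The carbamoyl member's barrier moves by 0.0 kcal/mol from the gas phase to the conductor-like model of toluene, the 4-(methoxycarbonyl)phenyl member's by 0.0 kcal/mol; the gap, the 4-(methoxycarbonyl)phenyl member's barrier less the carbamoyl member's, stays at +2.5 kcal/mol: no move, to the tenth. For the 157 pairs counted in this class, which 169 reactions make up, 0.4 kcal/mol is the median size of a barrier's move and 0.4 kcal/mol that of a gap's; eight of ten gaps move by 0.8 kcal/mol or less; counted over the 105 pairs whose gap is called in the gas phase: the same order in the conductor-like model of toluene in 100, the other order in none, too close to call in 5; this pair is one of those counted. As for a further pair of this class, the gap in the conductor-like model of toluene is usually found within 0.8 kcal/mol of the gap in the gas phase; a single barrier moves no further here than a gap: 0.4 kcal/mol in the median against 0.4 kcal/mol; these numbers are on the change of medium alone, not on how true the continuum model is. Worked on this pair: a move of 0.0 kcal/mol, within the 0.8 kcal/mol that eight of ten keep; the pair's order holds: the carbamoyl member has the lower barrier in the gas phase and in the conductor-like model of toluene.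

How often such an estimate holds was counted on some computed cases of the class; for further cases it may hold less often.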